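Reading the drawing for the groups at the reacting atoms, `CC[CH2:9][C:8](=[O:3])[N-:4][N+:7](C)(C)C>>CC[CH2:9][N:4]=[C:8]=[O:3].C[N:7](C)C`: a propyl chain is attached through its methylene carbon C9 to the carbonyl carbon C8, and C8 carries O3 as a double-bonded oxygen and N4 as its third neighbour. The step drawn here, read from left to right, is a Curtius-type rearrangement of an N-acyl aminimide, the carbon group passing from the acyl carbon to nitrogen as the tertiary amine leaves. The reactant `CC[CH2:9][C:8](=[O:3])[N-:4][N+:7](C)(C)C` is one molecule, neutral overall, with two formal charges on neighbouring nitrogens: N4 bears the negative charge and has no hydrogen, only its bonds to C8 and N7, while N7 bears the positive charge and three methyl groups. C9 bears two hydrogens and an ethyl group. Three drawn bonds are at stake in this one step. C9-C8 breaks, N4-N7 breaks, and C9-N4 forms as a new bond. C8-N4 rises to a double bond. Two molecules come out. In `CC[CH2:9][N:4]=[C:8]=[O:3]`, an isocyanate, N4 now bears the propyl chain through C9 and has lost both its charge and N7, and C8 has two double bonds, to N4 and to O3, with no carbon neighbour left. The other product is `C[N:7](C)C`, where N7 is an uncharged nitrogen bearing its three methyl groups. The class here is one where one molecule passes through the saddle point; the barriers stand above the reactant at its lowest located minimum, and B3LYP-D3(BJ)/def2-SVP supplied energies, geometries and harmonic frequencies, for an ideal gas at 298.15 K and 1 atm. The Gibbs free energy of activation is the electronic barrier plus the changes in zero-point energy and thermal enthalpy, plus the entropy term, which is minus the temperature times the change in entropy. This step's barrier: 33.2 kcal/mol in electronic energy, 27.4 kcal/mol in free energy; the correction is -5.8 kcal/mol. 33 steps of the class are counted: their median correction is -5.8 kcal/mol, and four of five run from -6.1 kcal/mol to -5.3 kcal/mol; this step's correction lies inside that range. The rule to carry over: electronic barrier less 5.8 kcal/mol gives the barrier in free energy, within 0.5 kcal/mol for at least four in five counted steps. Applied here the rule yields 27.4 kcal/mol, the calculation 27.4 kcal/mol; that leaves 0.0 kcal/mol, which is inside the margin.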